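The groups at the reacting atoms can be read off the drawing of the reaction, `C=C[N:4]=[N+:6]=[N-:5].C[C:7]1=[C:9](C)C(=O)OC1=O>>C=C[N:4]1[N:6]=[N:5][C@:9]2(C)C(=O)OC(=O)[C@:7]12C`. As drawn, from left to right, this step is a 1,3-dipolar cycloaddition of an azide to an alkene. The azide carries a vinyl group on N4, the nitrogen at its substituted end, and this group stays attached through the step. N6, the central nitrogen, bears the formal positive charge and is bonded to N4 and N5. N5, the terminal nitrogen, bears the formal negative charge and has N6 as its one neighbour. The second molecule is a cyclic anhydride, with a five-membered ring made up of C7, C9, two carbonyl carbons and the ring oxygen. C7 and C9 are joined by the double bond of that ring. Each of them bears one methyl group and is bonded to one of the two carbonyl carbons. Two bonds form in this step: N4-C7 and N5-C9. They join the two ends of the azide to the two alkene carbons. N4-N6 drops to a single bond, and C7-C9 drops to a single bond. N6-N5 is drawn as a double bond on each side of the arrow. The product carries no formal charges. New in it is a five-membered ring of N4, N6, N5, C9 and C7, fused to the anhydride ring through C7 and C9. N4 now bears the vinyl group, and C7 and C9 each bear a methyl group, a carbonyl carbon and a ring nitrogen. Barriers from the separated molecules, in electronic energy, in the gas phase, on geometries optimised at B3LYP-D3(BJ)/def2-SVP. This step's barrier reads 23.0 kcal/mol at B3LYP/def2-SVP and 14.0 kcal/mol at B3LYP-D3(BJ)/def2-SVP, a move by -9.0 kcal/mol. Its class, 443 steps computed alike, has a median of -7.8 kcal/mol for that change, with eight of ten from -9.4 kcal/mol to -6.3 kcal/mol: this step lies inside that span. The barrier at B3LYP/def2-SVP with the class's median added came within 1.6 kcal/mol of the barrier at B3LYP-D3(BJ)/def2-SVP in eight of ten or more of these steps: allow for as much on a next step of the class. On this step itself 23.0 kcal/mol with the median added gives 15.2 kcal/mol, 1.2 kcal/mol from the 14.0 kcal/mol at B3LYP-D3(BJ)/def2-SVP: within that allowance.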